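Read `C[C:2]#[N+:7][N-:8][C:3](c1ccc([N+](=O)[O-])cc1)=[C:5](C)[CH3:10]>>C/[CH:2]=[N:7]/[N:8]=[C:3](/c1ccc([N+](=O)[O-])cc1)[C:5](C)=[CH2:10]` from left to right: H10-C2 has to form and H10-C10 has to break. H10 starts on C10, a methyl carbon on C5, and ends on C2, the carbon of the triple bond to N7. The chain between them runs C10, C5, C3, N8, N7, C2, and C3 also bears the nitrophenyl ring. On the right, C10-C5 rises to a double bond, C5-C3 drops to a single bond and C3-N8 rises to a double bond, while N7-C2 is drawn triple on the left and double on the right. The formal charges on N7 and N8 are gone in the product.

As drawn, from left to right, this step is a [1,6] shift of hydrogen from a methyl group, cis to the dipole on the far carbon of the vinyl group, to the nitrile carbon of an N-vinyl nitrile imine, giving an azine. This shift is one of two rival steps of this nitrile imine, and this calculation does not show it to beat the other, ring closure to a 4H-pyrazole.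

How high is the climb for H10 to travel from C10 to C2? Counted from where? And how far does the figure move when the method is swapped and the structures stay put?

To put a figure on it, unless something else is named, barriers are counted from the reactant at its lowest located minimum and given in electronic energy, in the gas phase, at ωB97M-V/def2-TZVP//B3LYP-D3(BJ)/def2-SVP. On that footing the step needs a 24.6 kcal/mol barrier in electronic energy above the reactant at its lowest located minimum at ωB97M-V/def2-TZVP//B3LYP-D3(BJ)/def2-SVP in the gas phase.

The path also begins at a minimum of its own, and that gives a second place to count from. Counted from there, the same saddle point stands at a 21.7 kcal/mol barrier in electronic energy above the minimum at the reactant end of the path at ωB97M-V/def2-TZVP//B3LYP-D3(BJ)/def2-SVP in the gas phase.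

Now keep the structures and change the method. With the saddle point and the minima on both sides kept as optimised at B3LYP-D3(BJ)/def2-SVP, the barrier in electronic energy above the reactant at its lowest located minimum in the gas phase comes to 22.1 kcal/mol at B3LYP-D3(BJ)/def2-SVP, 21.5 kcal/mol at B3LYP-D3(BJ)/6-31G(d), 23.9 kcal/mol at M06-2X/6-31G(d), 23.4 kcal/mol at ωB97X-D/def2-SVP and 24.6 kcal/mol at ωB97M-V/def2-TZVP.

Anyone who has to quote one of these figures will want each swap on its own, measured against the method that made the geometries. For the first swap, from B3LYP-D3(BJ)/def2-SVP to B3LYP-D3(BJ)/6-31G(d)//B3LYP-D3(BJ)/def2-SVP the barrier, counted from the reactant at its lowest located minimum, moves by 0.6 kcal/mol: the two values count as about the same; both barriers are in electronic energy in the gas phase. For the second, from B3LYP-D3(BJ)/def2-SVP to M06-2X/6-31G(d)//B3LYP-D3(BJ)/def2-SVP the barrier, counted from the reactant at its lowest located minimum, rises by 1.8 kcal/mol; both barriers are in electronic energy in the gas phase. For the third, from B3LYP-D3(BJ)/def2-SVP to ωB97X-D/def2-SVP//B3LYP-D3(BJ)/def2-SVP the barrier, counted from the reactant at its lowest located minimum, rises by 1.3 kcal/mol; both barriers are in electronic energy in the gas phase.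

That leaves the end of the path, the azine `C=C(C)/C(=N\N=C\C)c1ccc([N+](=O)[O-])cc1`. The step has a reaction energy of -24.7 kcal/mol in electronic energy between the minima at the two ends of the path at B3LYP-D3(BJ)/def2-SVP in the gas phase. The same step has a reaction energy of -29.7 kcal/mol in electronic energy between the minima at the two ends of the path at ωB97M-V/def2-TZVP//B3LYP-D3(BJ)/def2-SVP in the gas phase.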